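How far does the barrier for joining `O=[C:8]=[CH:7]Cl` and `COC=[C:5]=[O:3]` differ from one level of theory to the next?

Two new bonds have to form, C7-C5 and C8-O3. No bond has to break outright. C7-C8 drops to a single bond, and C5-O3 drops to a single bond. C7 carries the chlorine and one hydrogen, and C8 keeps its outer oxygen as the carbonyl group of the product. C5 keeps its double bond to the carbon that bears the methoxy group. In `CO/C=[C:5]1/[O:3][C:8](=O)[C@H:7]1Cl` the atoms C5, C7, C8 and O3 make a four-membered ring, with O3 joined to C5 and C8, and C7 joined to C5 and C8 as well. As drawn, from left to right, this step is a [2+2] cycloaddition of two ketenes to a 4-alkylidene beta-lactone (the diketene type).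

The saddle point and the minima on both sides were optimised at B3LYP-D3(BJ)/def2-SVP. Every other level is a single point on those geometries, and there are four of these. What does each of the four do to the barrier? How high is the barrier at each level? And what does the reaction energy come to at each? Counting needs a convention first: barriers are counted from the separated molecules; unless something else is named they are given in electronic energy, in the gas phase, at B3LYP-D3(BJ)/def2-SVP.

The shifts come first, one level at a time. The opening level keeps the basis set of the geometry's own level, and its name is the next one to try. In electronic energy in the gas phase, the change from B3LYP-D3(BJ)/def2-SVP to B3LYP/def2-SVP//B3LYP-D3(BJ)/def2-SVP raises the barrier, counted from the separated molecules, by 5.7 kcal/mol. The following level carries a new name on both sides of the slash. In electronic energy in the gas phase, the change from B3LYP-D3(BJ)/def2-SVP to PBE0-D3(BJ)/def2-TZVP//B3LYP-D3(BJ)/def2-SVP moves the barrier, counted from the separated molecules, by 0.5 kcal/mol, which counts as about the same. Two levels remain, and they share one basis set. In electronic energy in the gas phase, the change from B3LYP-D3(BJ)/def2-SVP to M06-2X/6-311+G(d,p)//B3LYP-D3(BJ)/def2-SVP raises the barrier, counted from the separated molecules, by 2.8 kcal/mol. The last of the four takes that same basis set under another name. In electronic energy in the gas phase, the change from B3LYP-D3(BJ)/def2-SVP to ωB97X-D/6-311+G(d,p)//B3LYP-D3(BJ)/def2-SVP raises the barrier, counted from the separated molecules, by 4.2 kcal/mol.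

Now the barriers themselves, in the same order. The calculation gives the step an 11.3 kcal/mol barrier in electronic energy above the separated molecules at B3LYP-D3(BJ)/def2-SVP in the gas phase. The opening single point yields a 16.9 kcal/mol barrier in electronic energy above the separated molecules at B3LYP/def2-SVP//B3LYP-D3(BJ)/def2-SVP in the gas phase. The second brings a 10.8 kcal/mol barrier in electronic energy above the separated molecules at PBE0-D3(BJ)/def2-TZVP//B3LYP-D3(BJ)/def2-SVP in the gas phase. The third returns a 14.1 kcal/mol barrier in electronic energy above the separated molecules at M06-2X/6-311+G(d,p)//B3LYP-D3(BJ)/def2-SVP in the gas phase. The fourth comes out as a 15.5 kcal/mol barrier in electronic energy above the separated molecules at ωB97X-D/6-311+G(d,p)//B3LYP-D3(BJ)/def2-SVP in the gas phase.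

There remains the far end of the step, the ring product set against the two separate ketenes. Here the step has a -41.8 kcal/mol reaction energy in electronic energy between the separate, relaxed molecules of the two sides at B3LYP-D3(BJ)/def2-SVP in the gas phase. The opening single point yields a -37.9 kcal/mol reaction energy in electronic energy between the separate, relaxed molecules of the two sides at B3LYP/def2-SVP//B3LYP-D3(BJ)/def2-SVP in the gas phase. The second brings a -44.7 kcal/mol reaction energy in electronic energy between the separate, relaxed molecules of the two sides at PBE0-D3(BJ)/def2-TZVP//B3LYP-D3(BJ)/def2-SVP in the gas phase. The third returns a -40.4 kcal/mol reaction energy in electronic energy between the separate, relaxed molecules of the two sides at M06-2X/6-311+G(d,p)//B3LYP-D3(BJ)/def2-SVP in the gas phase. The fourth comes out as a -40.8 kcal/mol reaction energy in electronic energy between the separate, relaxed molecules of the two sides at ωB97X-D/6-311+G(d,p)//B3LYP-D3(BJ)/def2-SVP in the gas phase.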